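Notes to self, azide plus alkyne. In `CC[N:6]=[N+:4]=[N-:2]` an ethyl group sits on N6, N4 is the central nitrogen, and N2 at the far end carries nothing. In `COC(=O)OC[C:5]#[CH:3]` C3 is the alkyne end with its hydrogen, and C5 holds the arm: a methylene tied through oxygen to a methyl carbonate. So each molecule brings one substituted reacting atom and one bare one.

The two molecules can meet in two ways. Each product is a five-membered ring of three nitrogens and two carbons. One way, the substituted carbon at substituted nitrogen path, is `CC[N:6]=[N+:4]=[N-:2].COC(=O)OC[C:5]#[CH:3]>>CC[n:6]1[n:4][n:2][cH:3][c:5]1COC(=O)OC`: N6-C5 forms and N2-C3 forms, giving `CCn1nncc1COC(=O)OC`, with the ethyl group and the arm on neighbouring ring atoms. The other way, the substituted carbon at terminal nitrogen path, is `CC[N:6]=[N+:4]=[N-:2].COC(=O)OC[C:5]#[CH:3]>>CC[n:6]1[n:4][n:2][c:5](COC(=O)OC)[cH:3]1`: here N6-C3 forms and N2-C5 forms, giving `CCn1cc(COC(=O)OC)nn1`, with the hydrogen-bearing ring carbon next to the ethyl nitrogen.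

The forecaster reasoned that the ethyl group and the arm would have to approach each other at the transition state of the substituted carbon at substituted nitrogen path. On the substituted carbon at terminal nitrogen path, each group should have an unsubstituted atom as its neighbour. The forecaster reasoned that the oxygen of the arm would draw some density from the alkyne. That pull should leave C3 the more electron-poor alkyne carbon. The forecaster thought that N6 would be the more nucleophilic end of the azide and that C3 would be its partner. The forecaster argued that both effects would point the same way. The forecaster expected that the substituted carbon at terminal nitrogen path would have the lower barrier.

Unless the sentence names something else, read every energy as electronic energy at ωB97M-V/def2-TZVP on geometries from B3LYP-D3(BJ)/def2-SVP in the gas phase and every barrier as measured from the separated molecules. The blind forecast that the substituted carbon at terminal nitrogen path would have the lower barrier does not hold: the barrier in electronic energy above the separated molecules at ωB97M-V/def2-TZVP//B3LYP-D3(BJ)/def2-SVP in the gas phase on the substituted carbon at terminal nitrogen path, 17.0 kcal/mol, and that on the substituted carbon at substituted nitrogen path, 16.9 kcal/mol, are about the same.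

Now the saddle points themselves. For what comes next, by bond order is meant the Wiberg bond order in the IAO basis, at B3LYP-D3(BJ)/def2-SVP. The optimised structure has 2.19 Å for N6-C5 and 2.16 Å for N2-C3 at the transition state of the substituted carbon at substituted nitrogen path. In the calculation, on average the two forming bonds stand at 22% of their change in bond order.

On the other route, N6-C3 and N2-C5 are the forming bonds. Its saddle point has 2.14 Å for N6-C3 and 2.25 Å for N2-C5 at the transition state of the substituted carbon at terminal nitrogen path. Here on average the two forming bonds stand at 22% of their change in bond order.

Back to the two barriers, set against each other: the barrier in electronic energy above the separated molecules at ωB97M-V/def2-TZVP//B3LYP-D3(BJ)/def2-SVP in the gas phase of the substituted carbon at substituted nitrogen path and that of the substituted carbon at terminal nitrogen path lie 0.1 kcal/mol apart, which counts as about the same. The substituted carbon at substituted nitrogen path and the substituted carbon at terminal nitrogen path lie too close to name a winner.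

How even are the two forming bonds at each saddle point? The synchronicity at the transition state of the substituted carbon at terminal nitrogen path, 0.92, is smaller than that at the transition state of the substituted carbon at substituted nitrogen path, 0.98. N6-C3 at the transition state of the substituted carbon at terminal nitrogen path, 2.14 Å, is shorter than N2-C5, 2.25 Å. By bond order, N6-C3 and N2-C5 are about equally far along at the transition state of the substituted carbon at terminal nitrogen path. The matching statement for the other route: at the transition state of the substituted carbon at substituted nitrogen path, N2-C3 and N6-C5 are about equally far along.

Where do the saddle points stand along their paths? The transition state is early in both paths, and the mean share of their change in bond order that the two forming bonds have made at the transition state of the substituted carbon at terminal nitrogen path, 22%, and that at the transition state of the substituted carbon at substituted nitrogen path, 22%, are about the same.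

At the far end of each path stands the drawn ring. The reaction energy in electronic energy between the separate, relaxed molecules of the two sides at ωB97M-V/def2-TZVP//B3LYP-D3(BJ)/def2-SVP in the gas phase on the substituted carbon at terminal nitrogen path, -79.7 kcal/mol, is lower than that on the substituted carbon at substituted nitrogen path, -78.2 kcal/mol.

As a second reading of the two barriers, the barrier in electronic energy above the separated molecules at B3LYP-D3(BJ)/def2-SVP in the gas phase on the substituted carbon at terminal nitrogen path, 11.6 kcal/mol, and that on the substituted carbon at substituted nitrogen path, 10.8 kcal/mol, are about the same.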